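`CC(=O)[C:3]#[N+:8][O-:7].c1ccc([C:6]#[CH:9])nc1`

An acetyl group sits directly on C3 of `CC(=O)[C:3]#[N+:8][O-:7]`, and a pyridine ring sits directly on C6 of `c1ccc([C:6]#[CH:9])nc1`, joined through the ring carbon next to the ring nitrogen. The reaction as drawn is `CC(=O)[C:3]#[N+:8][O-:7].c1ccc([C:6]#[CH:9])nc1>>CC(=O)[c:3]1[n:8][o:7][cH:9][c:6]1-c1ccccn1`. The step drawn here, read from left to right, is a 1,3-dipolar cycloaddition of a nitrile oxide to an alkyne.

In the nitrile oxide, C3 is triple-bonded to N8, N8 carries the formal positive charge, and N8 is singly bonded to O7, which carries the formal negative charge. The three atoms C3, N8 and O7 are therefore the reacting chain of this molecule, and its only other substituent is the acetyl group, whose carbonyl carbon is attached to C3. In the alkyne, C6 and C9 are joined by a triple bond; C6 bears the pyridine ring and C9 bears a hydrogen. Two bonds form: C3-C6 joins the acetyl-bearing carbon to the pyridine-bearing carbon, and O7-C9 joins the oxygen to the hydrogen-bearing carbon. At the saddle point, C3, N8, O7, C9 and C6 form a ring of five atoms. C3-N8 and C6-C9, each drawn as a triple bond in the reactants, are drawn as ring bonds in the product. The product `CC(=O)[c:3]1[n:8][o:7][cH:9][c:6]1-c1ccccn1` is an isoxazole, a new five-membered ring that carries no formal charges, with nitrogen and oxygen as neighbours. In it, C3 bears the acetyl group, C6 the pyridine ring and C9 the hydrogen.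

Electronic energies in the gas phase, barriers from the separated molecules; both levels on geometries from B3LYP-D3(BJ)/def2-SVP. Between B3LYP-D3(BJ)/def2-SVP and ωB97M-V/def2-TZVP this step's barrier moves by +3.5 kcal/mol: from 8.6 kcal/mol to 12.1 kcal/mol. Its class, 111 steps computed alike, has a median of +4.4 kcal/mol for that change, with eight of ten from +3.4 kcal/mol to +6.1 kcal/mol: this step lies inside that span. Add the class's median to a barrier at B3LYP-D3(BJ)/def2-SVP: in eight of ten or more of these steps the sum lay within 1.7 kcal/mol of the barrier at ωB97M-V/def2-TZVP; on a next step of the class allow for as much. On this step itself 8.6 kcal/mol with the median added gives 13.0 kcal/mol, 0.9 kcal/mol from the 12.1 kcal/mol at ωB97M-V/def2-TZVP: within that allowance; taken as it is, the barrier at B3LYP-D3(BJ)/def2-SVP misses that at ωB97M-V/def2-TZVP by 3.5 kcal/mol; this step is itself among the 111 steps counted.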